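`[CH:4]#[N+:1][CH2-:2].CCOC(=O)/[CH:9]=[CH:3]/C`

The bonds to be made, C4-C9 and C2-C3, stand in the reaction as drawn: `[CH:4]#[N+:1][CH2-:2].CCOC(=O)/[CH:9]=[CH:3]/C>>CCOC(=O)[C@H:9]1[CH:4]=[N:1][CH2:2][C@@H:3]1C`.

As drawn, from left to right, this step is a 1,3-dipolar cycloaddition of a nitrile ylide to an alkene.

What is each molecule? The ylide `[CH:4]#[N+:1][CH2-:2]` is a chain of three atoms: C4 carries one hydrogen and a triple bond to N1, N1 carries the formal positive charge, and C2 is a methylene end with the formal negative charge. The alkene `CCOC(=O)/[CH:9]=[CH:3]/C` is ethyl crotonate, with a trans double bond between C9 and C3.

What sits at the carbons of the new bonds? C9 carries the ester group and one hydrogen, and C3 carries a methyl group and one hydrogen. The new bonds join the hydrogen-bearing end of the ylide to the ester-bearing carbon, and the methylene end to the methyl-bearing carbon.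

What happens to the bonds already there? C9-C3 drops to a single bond, and the carbon-nitrogen triple bond of the ylide is drawn as a double bond in the product. No bond breaks as drawn.

What comes out? The product `CCOC(=O)[C@H:9]1[CH:4]=[N:1][CH2:2][C@@H:3]1C` has a five-membered ring of C9, C4, N1, C2 and C3, carries no formal charges, and has C9 and C3 as stereocentres.

The level is B3LYP-D3(BJ)/def2-SVP throughout, and the kind of energy is electronic; a barrier is counted from the separated molecules; every structure stays as optimised in the gas phase; a solvent model changes the energy alone.

For this step a barrier of 2.1 kcal/mol in the gas phase stands beside one of 3.4 kcal/mol in a conductor-like polarizable continuum model of acetonitrile; the shift with the change of medium is +1.3 kcal/mol.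

Taking the 166 counted steps of the class together, the barrier shifts by a median of +1.8 kcal/mol, in eight of ten steps by +0.8 kcal/mol to +2.7 kcal/mol; this step is one of the counted; it lies within that span.

Where a further step of this class comes in, to get the barrier in the conductor-like model of acetonitrile, add 1.8 kcal/mol to the one in the gas phase, plus or minus 1.0 kcal/mol (so far does the span reach from its median); such a margin leaves the continuum model's own error aside; the margin of this class is larger than half of its median shift (1.0 kcal/mol against 1.8 kcal/mol): in eight of ten counted steps the barrier shifts the same way, by +0.8 kcal/mol at one end and +2.7 kcal/mol at the other.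

For the step at hand, 2.1 kcal/mol plus 1.8 kcal/mol gives 3.9 kcal/mol; the calculation in the conductor-like model of acetonitrile gives 3.4 kcal/mol; the two lie 0.5 kcal/mol apart, inside the margin; without the 1.8 kcal/mol of the rule the gap is 1.3 kcal/mol.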